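In the reaction `O=[C:3]1[CH2:1]/[C:4](=C\c2ccoc2)[O:7]1>>O=[C:3]=[O:7].C(c1ccoc1)=[C:4]=[CH2:1]`, C4 carries an exocyclic double bond to a methine carbon, and that carbon bears one hydrogen and a furan ring joined through its beta carbon. As drawn, from left to right, this step is a loss of carbon dioxide from a 4-alkylidene beta-lactone to an allene. The reactant is a four-membered ring of C3, C1, C4 and O7. C3 is the lactone carbonyl carbon: it bears a doubly bonded oxygen and is joined to O7 and to C1. C1 is a methylene group between C3 and C4, and O7 is the ring oxygen between the same two carbons. Two bonds break, C1-C3 and O7-C4, and they are opposite edges of the ring. C3-O7 rises to a double bond, and C1-C4 rises to a double bond. One product is carbon dioxide, `O=[C:3]=[O:7]`, in which C3 bears two doubly bonded oxygens. The other is the allene `[CH2:1]=[C:4]=Cc1ccoc1`, in which C4 bears two double bonds, the new one to the methylene carbon C1 and the original one to the methine carbon. Both barriers count from the reactant at its lowest located minimum, at B3LYP-D3(BJ)/def2-SVP in the gas phase, with geometries and harmonic frequencies of that level; in this class one molecule passes through the saddle point. To the electronic barrier is added the change in zero-point energy, the energy that a molecule's vibrations keep even at absolute zero. In electronic energy the barrier is 48.8 kcal/mol, with zero-point energy 45.6 kcal/mol: this step's correction comes to -3.2 kcal/mol. -3.0 kcal/mol is the median correction over 60 of the class's steps, and -3.3 kcal/mol to -2.7 kcal/mol holds four in five of them; the step told here lies inside that range. The rule to carry over: electronic barrier less 3.0 kcal/mol gives the barrier with zero-point energy, within 0.3 kcal/mol for at least four in five counted steps. Here: 45.8 kcal/mol with the median correction, 45.6 kcal/mol by the calculation: 0.2 kcal/mol apart, inside the margin.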